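Look at the step as drawn: `COC(=O)c1ccc([C:4]([CH2:7][O:3][CH:8]=[CH2:9])=[CH2:2])cc1>>COC(=O)c1ccc([C:4](=[CH2:7])[CH2:2][CH2:9][CH:8]=[O:3])cc1`. Which bonds have to be made and broken? C9-C2 forms and O3-C7 breaks. Around them, C8-O3 rises to a double bond and C7-C4 rises to a double bond, while C9-C8 drops to a single bond and C4-C2 drops to a single bond. The ring with its ester group stands on C4 and keeps all its bonds as drawn.

As drawn, from left to right, this step is a Claisen-type [3,3]-sigmatropic rearrangement of an allyl vinyl or allyl aryl ether, sulfide or amine.

Where does the geometry come from? The saddle point and the minima on both sides were optimised at B3LYP-D3(BJ)/def2-SVP in gas phase, and at that saddle point the reacting atoms form a ring of six atoms, a chair. Every other level you meet in this case is a single point on those structures. You have two questions to keep open. How high is the barrier at each level? And how far does each single point stand from the geometry's own level?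

Energies are given in electronic energy at B3LYP-D3(BJ)/def2-SVP in the gas phase, unless something else is named, and a barrier is counted from the reactant at its lowest located minimum. Start with the level that found the structures, and you have a barrier in electronic energy above the reactant at its lowest located minimum at B3LYP-D3(BJ)/def2-SVP in the gas phase that comes to 26.0 kcal/mol. Swap the basis set and you find a barrier in electronic energy above the reactant at its lowest located minimum at B3LYP-D3(BJ)/6-31G(d)//B3LYP-D3(BJ)/def2-SVP in the gas phase that comes to 24.1 kcal/mol. Take the third level, with its own functional and basis set, and you arrive at a barrier in electronic energy above the reactant at its lowest located minimum at ωB97X-D/6-311+G(d,p)//B3LYP-D3(BJ)/def2-SVP in the gas phase that comes to 30.1 kcal/mol.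

What about the step as a whole? Take the levels in the same order. The calculation returns a reaction energy of -17.7 kcal/mol in electronic energy between the separate, relaxed molecules of the two sides at B3LYP-D3(BJ)/def2-SVP in the gas phase. Next comes a reaction energy of -18.4 kcal/mol in electronic energy between the separate, relaxed molecules of the two sides at B3LYP-D3(BJ)/6-31G(d)//B3LYP-D3(BJ)/def2-SVP in the gas phase. The third entry is a reaction energy of -20.0 kcal/mol in electronic energy between the separate, relaxed molecules of the two sides at ωB97X-D/6-311+G(d,p)//B3LYP-D3(BJ)/def2-SVP in the gas phase.

Now back to the barrier, and to the shifts against the geometry's own level. What does the change of basis set amount to? Set against B3LYP-D3(BJ)/def2-SVP, B3LYP-D3(BJ)/6-31G(d)//B3LYP-D3(BJ)/def2-SVP lowers the barrier, counted from the reactant at its lowest located minimum, by 1.9 kcal/mol, both in electronic energy in the gas phase. And the third level? Set against B3LYP-D3(BJ)/def2-SVP, ωB97X-D/6-311+G(d,p)//B3LYP-D3(BJ)/def2-SVP raises the barrier, counted from the reactant at its lowest located minimum, by 4.1 kcal/mol, both in electronic energy in the gas phase.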